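The forecaster thought at once of a four-electron ring closure, in which one new sigma bond would take the place of a pi bond. What can be read off the drawings themselves? The open chain is `C/[CH:1]=[CH:6]/[N:3]=[C:4](/N)O`, and the ring compound is `C[CH:1]1[C:4](N)(O)[N:3]=[CH:6]1`. C1 bears the methyl group, and C4 bears the amino and the hydroxy group. C4-C1 forms, and with it a ring of four atoms closes: C1, C6, N3 and C4. In the drawings C6-C1 drops to a single bond, C6-N3 rises to a double bond, and C4-N3 drops to a single bond. No bond of the chain is cut.

What did the forecaster make of this? The forecaster reasoned that the open chain would give up its conjugation on closing. It reasoned that the donation of the two heteroatom groups on C4 into the pi system would be given up as well once C4 became saturated. It thought that a small ring would add a further cost, so the step should run against the energy. The forecaster inferred that a costly closure of this kind should have a transition state close to the ring compound in character, with the ends turned toward their final places and the new bond already short for one still in the making. The forecaster thought that the groups on C4 might ease the climb slightly, but it expected a high barrier all the same.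

Now the checks, one question at a time. What must be known before anything else is whether there is a single saddle point to talk about. According to the calculation, the path runs in one stage, and the saddle point carries a single imaginary frequency of 626i cm-1.

How close have the two carbon ends come there? The calculation gives C4-C1 at 2.10 Å at the transition state; the forecast of 2.15 Å for C4-C1 is 0.05 Å longer than the calculated value and counts as a hit. For scale, the closed ring has C4-C1 at 1.58 Å at the product end of the path.

A distance alone does not say how far the bonding has gone, and for that a measure of bonding is needed. Here the bond orders are of Wiberg's kind, in the IAO basis and the charges are IAO charges, at B3LYP-D3(BJ)/def2-SVP. The saddle point shows a bond order of 0.46 for C4-C1 at the transition state. Around the rest of the ring the calculation finds a bond order of 1.25 for C6-C1, a bond order of 1.64 for C6-N3 and a bond order of 1.11 for C4-N3. Does charge move between the two ends on the way? The calculation puts C1 with a charge of -0.22 e at the reactant end of the path and C1 with a charge of -0.30 e at the transition state. At the other end it puts C4 with a charge of 0.45 e at the reactant end of the path and C4 with a charge of 0.45 e at the transition state.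

Where on the way from chain to ring does the saddle point then stand? On the scale of its own change, C4-C1 stands at 49% of its change in bond order. On the position of the saddle point: the blind forecast that the transition state would be late does not hold: this is a central transition state.

The energies remain, and they need a convention before any of them is quoted: unless something else is named, an energy here is an electronic energy at ωB97M-V/def2-TZVP on geometries from B3LYP-D3(BJ)/def2-SVP in the gas phase, and a barrier is counted from the minimum at the reactant end of the path. What separates the two minima? The calculation gives a reaction energy of 19.9 kcal/mol in electronic energy between the minima at the two ends of the path at ωB97M-V/def2-TZVP//B3LYP-D3(BJ)/def2-SVP in the gas phase. How high is the climb, and does the answer depend on the functional used for the energy? Two other functionals are heard before the reference one. One gives a barrier in electronic energy above the minimum at the reactant end of the path at B3LYP-D3(BJ)/def2-SVP in the gas phase that comes to 51.7 kcal/mol. Another gives a barrier in electronic energy above the minimum at the reactant end of the path at M06-2X/def2-TZVP//B3LYP-D3(BJ)/def2-SVP in the gas phase that comes to 52.1 kcal/mol. The reference calculation gives a barrier in electronic energy above the minimum at the reactant end of the path at ωB97M-V/def2-TZVP//B3LYP-D3(BJ)/def2-SVP in the gas phase that comes to 50.0 kcal/mol. On the height of the barrier: the blind forecast of 40.0 kcal/mol for the barrier in electronic energy above the minimum at the reactant end of the path at ωB97M-V/def2-TZVP//B3LYP-D3(BJ)/def2-SVP in the gas phase lies 10.0 kcal/mol under the calculated value.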